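On the left stands `C/[C:2](c1c(F)c(F)c(F)c(F)c1F)=[S+:1]\[O-:3]`, where C2 carries a methyl group and a pentafluorophenyl ring. C2 is bonded to S1, which bears the formal positive charge, and S1 is bonded to O3, which bears the negative one. Its partner is `C[C:5]#[C:4]Br`, with a methyl group on C5 and a bromine on C4. On the right stands `C[C@@:2]1(c2c(F)c(F)c(F)c(F)c2F)[S:1][O:3][C:4](Br)=[C:5]1C`, which has no formal charges.

The step drawn here, read from left to right, is a 1,3-dipolar cycloaddition of a sulfine (a thiocarbonyl oxide) to an alkyne.

The new bonds C2-C5 and O3-C4 form, and a ring of five atoms closes through C2, S1, O3, C4 and C5. C2-S1 drops to a single bond. C5-C4 is drawn triple on the left and double on the right.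

One would expect the approach to C2 to cost energy because that carbon would become a quaternary stereocentre. The forecaster reasoned that the pentafluorophenyl ring would lose its conjugation with the carbon-sulfur pi system. The forecaster judged the internal alkyne to be not especially reactive toward either end of the dipole. It thought the oxygen of a sulfine a poor nucleophile toward a carbon carrying a halogen. The forecaster argued that bending the sulfine toward the ring would cost energy. All of this should raise the barrier.

For the overall energy, the forecaster reasoned that two sigma bonds replacing two pi bonds should release much energy. It expected that gain to be blunted by a weak sulfur-oxygen single bond, a divalent ring sulfur beside a quaternary carbon and a bromine on a double bond. The forecaster assumed that the stabilization and aryl conjugation of the sulfine would vanish. It concluded that the step would run downhill with that gain reduced.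

Now the calculation. The level is ωB97M-V/def2-TZVP//B3LYP-D3(BJ)/def2-SVP in the gas phase and the energies are given in electronic energy, unless something else is named; a barrier is counted from the separated molecules. The calculation finds a barrier in electronic energy above the separated molecules at ωB97M-V/def2-TZVP//B3LYP-D3(BJ)/def2-SVP in the gas phase that comes to 25.9 kcal/mol. On that height, the blind forecast of 26.0 kcal/mol for the barrier in electronic energy above the separated molecules at ωB97M-V/def2-TZVP//B3LYP-D3(BJ)/def2-SVP in the gas phase was 0.1 kcal/mol too high, which counts as a hit.

The zero of the count can be moved. A second starting point is the minimum at the reactant end of the path, and there the count yields a barrier in electronic energy above the complex of the two partners at ωB97M-V/def2-TZVP//B3LYP-D3(BJ)/def2-SVP in the gas phase that comes to 31.8 kcal/mol. The gap between the two zeros can be stated on its own: counted from the complex of the two partners the barrier in electronic energy at B3LYP-D3(BJ)/def2-SVP in the gas phase is 8.6 kcal/mol higher than counted from the separated molecules. Keep basis-set superposition in mind: with a double-zeta basis, partners that sit close use each other's basis functions, so the complex and the saddle point both come out a few kcal/mol too low relative to the separated molecules.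

The next question concerns the method applied to the structures.

On the geometries optimised at B3LYP-D3(BJ)/def2-SVP, the saddle point's and those of the minima on both sides, the barrier in electronic energy above the separated molecules in the gas phase comes to 15.7 kcal/mol at B3LYP-D3(BJ)/def2-SVP, 23.5 kcal/mol at B3LYP-D3(BJ)/def2-TZVP, 19.2 kcal/mol at M06-2X/6-31G(d) and 25.9 kcal/mol at ωB97M-V/def2-TZVP. Each of the other levels can also be set beside the level of the geometry. Set against B3LYP-D3(BJ)/def2-SVP, B3LYP-D3(BJ)/def2-TZVP//B3LYP-D3(BJ)/def2-SVP raises the barrier, counted from the separated molecules, by 7.8 kcal/mol, both in electronic energy in the gas phase. In the same way, set against B3LYP-D3(BJ)/def2-SVP, M06-2X/6-31G(d)//B3LYP-D3(BJ)/def2-SVP raises the barrier, counted from the separated molecules, by 3.5 kcal/mol, both in electronic energy in the gas phase.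

The step ends in the ring. The blind forecast of -22.0 kcal/mol for the reaction energy in electronic energy between the separate, relaxed molecules of the two sides at ωB97M-V/def2-TZVP//B3LYP-D3(BJ)/def2-SVP in the gas phase was 27.4 kcal/mol too high. The calculation returns a -49.4 kcal/mol reaction energy in electronic energy between the separate, relaxed molecules of the two sides at ωB97M-V/def2-TZVP//B3LYP-D3(BJ)/def2-SVP in the gas phase. The path has a -43.5 kcal/mol reaction energy in electronic energy between the minima at the two ends of the path at ωB97M-V/def2-TZVP//B3LYP-D3(BJ)/def2-SVP in the gas phase. The path also has a -49.4 kcal/mol reaction energy in electronic energy between the minima at the two ends of the path at B3LYP-D3(BJ)/def2-SVP in the gas phase.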